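Let us put the step on the board: `C[C@@:6]1(C(F)F)[CH:9]=[CH:5][O:2]1>>C/[C:6](C(F)F)=[CH:9]/[CH:5]=[O:2]`.

One bond breaks here, O2-C6. O2-C5 rises to a double bond. C9-C6 rises to a double bond, and C5-C9 drops to a single bond. No pair of atoms is newly joined. The reactant as drawn holds a four-membered ring with one oxygen in it, and the product as drawn has no ring at all. The methyl group and the difluoromethyl group stay on C6 on both sides of the arrow.

The step drawn here, read from left to right, is a four-electron ring opening of a 2H-oxete.

That leaves us with questions we cannot answer from the drawing. How high is the saddle point between these two structures? How much energy separates the two sides? And how far do those two numbers differ from one level of theory to the next? For these we turn to the calculation.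

The saddle point and the minima on both sides are optimised at B3LYP-D3(BJ)/def2-SVP, and we start from that level, the geometry's own. Every other level we look at is a single point on those geometries.

What follows is electronic energy at B3LYP-D3(BJ)/def2-SVP in the gas phase wherever nothing else is named, with each barrier counted from the reactant at its lowest located minimum. For the ring opening, the calculation finds a 24.8 kcal/mol barrier in electronic energy above the reactant at its lowest located minimum at B3LYP-D3(BJ)/def2-SVP in the gas phase. Across the step as a whole we have a -24.9 kcal/mol reaction energy in electronic energy between the separate, relaxed molecules of the two sides at B3LYP-D3(BJ)/def2-SVP in the gas phase.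

Now we keep the functional and change the basis set. On those geometries we get a 24.0 kcal/mol barrier in electronic energy above the reactant at its lowest located minimum at B3LYP-D3(BJ)/6-31G(d)//B3LYP-D3(BJ)/def2-SVP in the gas phase. The two sides of the step come out with a -24.9 kcal/mol reaction energy in electronic energy between the separate, relaxed molecules of the two sides at B3LYP-D3(BJ)/6-31G(d)//B3LYP-D3(BJ)/def2-SVP in the gas phase. Going from B3LYP-D3(BJ)/def2-SVP to B3LYP-D3(BJ)/6-31G(d)//B3LYP-D3(BJ)/def2-SVP, in electronic energy in the gas phase, moves the barrier, counted from the reactant at its lowest located minimum, by 0.8 kcal/mol, which counts as about the same.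

Next on the board is a level that differs from the geometry's own in both functional and basis set. What comes out for the ring opening on those same geometries? We get a 30.4 kcal/mol barrier in electronic energy above the reactant at its lowest located minimum at M06-2X/6-311+G(d,p)//B3LYP-D3(BJ)/def2-SVP in the gas phase. The step as a whole carries a -19.7 kcal/mol reaction energy in electronic energy between the separate, relaxed molecules of the two sides at M06-2X/6-311+G(d,p)//B3LYP-D3(BJ)/def2-SVP in the gas phase. Going from B3LYP-D3(BJ)/def2-SVP to M06-2X/6-311+G(d,p)//B3LYP-D3(BJ)/def2-SVP, in electronic energy in the gas phase, raises the barrier, counted from the reactant at its lowest located minimum, by 5.6 kcal/mol.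

The last level we write up also differs from the geometry's own in both functional and basis set. On the same geometries the ring opening carries a 27.9 kcal/mol barrier in electronic energy above the reactant at its lowest located minimum at ωB97X-D/def2-TZVP//B3LYP-D3(BJ)/def2-SVP in the gas phase. Between the two sides we now write a -21.0 kcal/mol reaction energy in electronic energy between the separate, relaxed molecules of the two sides at ωB97X-D/def2-TZVP//B3LYP-D3(BJ)/def2-SVP in the gas phase. Going from B3LYP-D3(BJ)/def2-SVP to ωB97X-D/def2-TZVP//B3LYP-D3(BJ)/def2-SVP, in electronic energy in the gas phase, raises the barrier, counted from the reactant at its lowest located minimum, by 3.2 kcal/mol.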